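What sits at the reacting atoms? The step as drawn is `C=C/[CH:6]=[N+:8](/C)[O-:3].C/[CH:2]=[CH:7]/C=O>>C=C[C@@H:6]1[N:8](C)[O:3][C@H:2](C)[C@H:7]1C=O`. In the first partner C6 bears a vinyl group and is double-bonded to N8, which bears a methyl group and O3; N8 has the positive formal charge and O3 the negative one. In the second partner C2 bears a methyl group, C7 bears a formyl group, and C7-C2 is drawn double.

Which bonds change? C6-C7 forms and O3-C2 forms, so two new bonds close a five-membered ring of C6, C7, C2, O3 and N8. C6-N8 drops to a single bond, and C7-C2 drops to a single bond. The step drawn here, read from left to right, is a 1,3-dipolar cycloaddition of a nitrone to an alkene. The transition state treated here is endo, with formyl as the reference group, and s-cis.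

How high should the climb be? The forecaster reasoned that the formyl group on C7 should speed the step compared with a plain alkene. The forecaster judged that the methyl group on C2 would resist the new bond at that carbon. The forecaster thought the vinyl group on C6 would add a little cost near the formyl group. The forecaster expected the s-cis arrangement to help the endo approach.

How much energy should the step release? The forecaster reasoned that the step should give energy back, since two pi bonds would become two sigma bonds. The forecaster expected lost conjugation in both partners and the price of the new ring to temper that gain.

Now the calculation. For all that comes next, energies are given in electronic energy at ωB97M-V/def2-TZVP//B3LYP-D3(BJ)/def2-SVP in the gas phase and a barrier is counted from the separated molecules, unless something else is named.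

How high is the barrier? The calculation gives a 7.9 kcal/mol barrier above the separated molecules, in electronic energy at ωB97M-V/def2-TZVP//B3LYP-D3(BJ)/def2-SVP in the gas phase. The blind forecast of 14.0 kcal/mol for the barrier in electronic energy above the separated molecules at ωB97M-V/def2-TZVP//B3LYP-D3(BJ)/def2-SVP in the gas phase came out 6.1 kcal/mol too high.

What do other levels make of the same geometries? The barrier in electronic energy above the separated molecules in the gas phase, always with the saddle point and the minima on both sides as optimised at B3LYP-D3(BJ)/def2-SVP, comes to 4.3 kcal/mol at B3LYP-D3(BJ)/def2-SVP, 10.8 kcal/mol at B3LYP-D3(BJ)/def2-TZVP, 7.7 kcal/mol at PBE0-D3(BJ)/def2-TZVP, 11.2 kcal/mol at ωB97X-D/def2-TZVP and 7.9 kcal/mol at ωB97M-V/def2-TZVP. Three of these can be set against the level of the geometry. With B3LYP-D3(BJ)/def2-SVP as the reference, B3LYP-D3(BJ)/def2-TZVP//B3LYP-D3(BJ)/def2-SVP gives a barrier, counted from the separated molecules, that is 6.5 kcal/mol higher, in electronic energy in the gas phase. Then, with B3LYP-D3(BJ)/def2-SVP as the reference, PBE0-D3(BJ)/def2-TZVP//B3LYP-D3(BJ)/def2-SVP gives a barrier, counted from the separated molecules, that is 3.4 kcal/mol higher, in electronic energy in the gas phase. And with B3LYP-D3(BJ)/def2-SVP as the reference, ωB97X-D/def2-TZVP//B3LYP-D3(BJ)/def2-SVP gives a barrier, counted from the separated molecules, that is 6.9 kcal/mol higher, in electronic energy in the gas phase.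

What does a continuum solvent do to the barrier? Going from the gas phase to a conductor-like polarizable continuum model of acetonitrile at B3LYP-D3(BJ)/def2-SVP, in electronic energy, raises the barrier, counted from the separated molecules, by 4.4 kcal/mol. With the other model of that solvent, going from the gas phase to the SMD (solvation model based on density) continuum model of acetonitrile at B3LYP-D3(BJ)/def2-SVP, in electronic energy, raises the barrier, counted from the separated molecules, by 4.4 kcal/mol. In the second solvent, going from the gas phase to a conductor-like polarizable continuum model of toluene at B3LYP-D3(BJ)/def2-SVP, in electronic energy, raises the barrier, counted from the separated molecules, by 2.3 kcal/mol. With its other model, going from the gas phase to the SMD (solvation model based on density) continuum model of toluene at B3LYP-D3(BJ)/def2-SVP, in electronic energy, raises the barrier, counted from the separated molecules, by 3.1 kcal/mol.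

Where does the step lead? The path ends at a -18.6 kcal/mol reaction energy between the minima at the two ends of the path, in electronic energy at ωB97M-V/def2-TZVP//B3LYP-D3(BJ)/def2-SVP in the gas phase. The same path shows a -8.2 kcal/mol reaction energy between the minima at the two ends of the path, in electronic energy at B3LYP-D3(BJ)/def2-SVP in the gas phase. The two sides give a -27.4 kcal/mol reaction energy between the separate, relaxed molecules of the two sides, in electronic energy at ωB97M-V/def2-TZVP//B3LYP-D3(BJ)/def2-SVP in the gas phase. For the energy of the whole step, the blind forecast of -22.0 kcal/mol for the reaction energy in electronic energy between the separate, relaxed molecules of the two sides at ωB97M-V/def2-TZVP//B3LYP-D3(BJ)/def2-SVP in the gas phase came out 5.4 kcal/mol too high.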